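We begin at the board with the whole step: `CN(C)[C@@]1(C)c2ccccc2CC[C:2]1=[O:1].[RuH:4]<-1<-2<-3<-4<-5<-6(<-[cH]7[cH]1[cH]5[cH]2[cH]4[cH]73)[O]CC[NH:6]6C>>CN(C)[C@@]1(C)c2ccccc2CC[C@H:2]1[OH:1].[Ru:4]<-1<-2<-3<-4<-56(<-[cH]7[cH]1[cH]5[cH]2[cH]3[cH]74)[O]CC[N:6]6C`. As the drawing has it, C2-H4 and O1-H6 form while Ru4-H4 and N6-H6 break. What happens here is the reduction of a carbonyl group by a ruthenium hydride and the amine bound beside it. The ketone carbon C2 belongs to a tetralone ring, and the ring carbon beside it carries a methyl group and a dimethylamino group. The origin of the energies and coordinates is OrbMol v2, a neural network potential. In the starting complex Ru4 bears benzene and an amino alkoxide. The benzene ring is held side-on through all its carbons, while the oxygen of the other ligand and its nitrogen N6 both sit on Ru4, joined by an ethylene bridge. N6 also bears a methyl group and H6, and the hydride H4 sits on the metal. After the step, we find an alcohol at C2, and N6 carries only its methyl group and the bridge.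

Now we write our questions on the board. Do the ketone and the complex drift apart at the ends of the step, or do they stay in contact? How far has each hydrogen travelled at the saddle point? Does the pair cross in one passage, or does the path pause on the way?

We take the ends first. At the start and at the end the two drawn molecules lie together as a single complex. No bond lengths are given for the start and the end, as too few were checked. Now we follow the hydride. At the top of the barrier C2-H4 comes to 1.20 Å, and at the top of the barrier Ru4-H4 reads 1.94 Å. Then we follow the proton. N6-H6 is 1.15 Å at the top of the barrier, and at the top of the barrier O1-H6 reads 1.37 Å. At the transition state the hydride lies nearer to carbon than to the metal but still bridges both, and the proton is on the move. We glance at the frame around them. At the top of the barrier O1-C2 comes to 1.33 Å, and Ru4-N6 is 2.10 Å at the top of the barrier. Angles complete the picture. The angle Ru4-H4-C2 measures 152° at the top of the barrier, and the angle N6-H6-O1 is 170° at the top of the barrier. Our last shape question gets its answer here. A stop on the way, at an ion pair in which only the hydride has moved, is not ruled out by this method, and it would mean a second saddle point.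

We turn to the energies. OrbMol v2 imitates ωB97M-V/def2-TZVPD, and a small network taught at this level on similar steps corrected its electronic energies. What does the passage cost in each direction? Barriers are counted from the starting form, as gas-phase electronic energy. The forward step demands a climb of 13.6 kcal/mol to the saddle point. One arrangement and conformer of the partners was followed, and a lower one may exist. The step ends 3.8 kcal/mol above its start, which leaves a barrier of 9.8 kcal/mol for the way back. Zero-point energy is missing from the electronic energies, and a hydrogen moves in this step.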